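Which bonds have to be made and broken between the named atoms of `C[CH2:2][C:3](C)(CN[CH:6]=[O:1])[OH:7]>>C[CH2:2][CH:6](NC[C:3](C)=[O:7])[OH:1]`? What changes in this step is this: a carbon-carbon bond forms, a hydrogen-oxygen bond forms, a carbon-carbon bond breaks, a hydrogen-oxygen bond breaks, a carbon-oxygen single bond becomes a double bond and a carbon-oxygen double bond becomes a single bond; the class of this step holds steps that start from one molecule, taken from two public data sets and computed anew, that share one pattern of such changes with it. Membership goes by the changing bonds and by which of them share an atom, not by what else the molecule bears; the largest member has 10 non-hydrogen atoms.

By the labels, C6-C2 forms and C2-C3 breaks, O1-H7 forms and O7-H7 breaks, C3-O7 rises to a double bond, and C6-O1 drops to a single bond. The starting molecule is a tertiary alcohol that also carries a formamide. C3 is the alcohol carbon: it bears the hydroxyl oxygen O7 with its hydrogen H7, a methyl group, an ethyl group attached through its methylene carbon C2, and a methylene group leading to the nitrogen. That nitrogen bears one hydrogen and the formyl group, whose carbon C6 holds one hydrogen and the double bond to O1. Three atoms separate C2 from C6 in this drawing: C3, the methylene carbon and the nitrogen. At the saddle point the reacting atoms C2, C3, O7, H7, O1 and C6 form a ring of six atoms. In the product, C6 bears the ethyl group, a hydroxyl group made of O1 and the former H7, one hydrogen and the nitrogen, and C3 has become a ketone carbon.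

In this class one molecule passes through the saddle point; its barriers here are measured from the minimum at the reactant end of the path, at B3LYP-D3(BJ)/def2-SVP, gas phase, on that level's own geometries and harmonic frequencies. Vibrations keep half a quantum each even at absolute zero: the zero-point energy; its change on the way to the saddle point goes into the barrier. With zero-point energy the barrier of this step reads 77.6 kcal/mol, in electronic energy 82.1 kcal/mol: they differ by the correction, -4.5 kcal/mol. 162 steps counted for the class: a median correction of -3.3 kcal/mol, four in five between -4.6 kcal/mol and -2.2 kcal/mol; this step's correction lies inside that range. With 3.3 kcal/mol taken off, the electronic barrier met the barrier with zero-point energy within 1.3 kcal/mol in at least four of five counted steps; the same serves for a further step of the class. Applied here the rule yields 78.8 kcal/mol, the calculation 77.6 kcal/mol; that leaves 1.2 kcal/mol, which is inside the margin.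

How often such an estimate holds was counted on some computed cases of the class; for further cases it may hold less often.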